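Question: for the addition of `Fc1ccccc1[C:9]#[N+:7][O-:4]` to `C[C:1](F)=[CH2:3]` giving `C[C@@:1]1(F)[O:4][N:7]=[C:9](c2ccccc2F)[CH2:3]1`, name the bonds that change and follow them along the computed path to the product.

Answer. Two bonds have to be made. C9-C3 forms between the carbon of the nitrile oxide and the methylene end of the alkene. O4-C1 forms between the terminal oxygen and the alkene carbon that carries both the fluorine and the methyl group. No bond is broken outright. C9-N7 drops to a double bond, and C3-C1 drops to a single bond. The atoms C1, C3, C9, N7 and O4 end up as the members of the new heterocycle, with the fluorophenyl group still attached to C9. The whole change, written with labels, is `Fc1ccccc1[C:9]#[N+:7][O-:4].C[C:1](F)=[CH2:3]>>C[C@@:1]1(F)[O:4][N:7]=[C:9](c2ccccc2F)[CH2:3]1`.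

At the saddle point the reacting atoms form a ring of five atoms. The drawn structures leave three things open. Where on the path does the transition state lie? How high is it? Do the two new bonds close at one pace, or does one of them run behind the other?

Two conventions are needed to answer these. For the bonds, the bond orders are of Wiberg's kind, in the IAO basis. For the energies, what follows is electronic energy at B3LYP-D3(BJ)/def2-SVP in the gas phase wherever nothing else is named, with each barrier counted from the complex of the two partners.

Start at the top of the profile, and look there at the two gaps across which the partners face each other, carbon to carbon on one side and oxygen to carbon on the other. In the calculation, at 28% of the stretch of the path in which the bonds change the electronic energy at B3LYP-D3(BJ)/def2-SVP in the gas phase is 17.8 kcal/mol above the complex of the two partners, with C9-C3 at 2.22 Å (bond order 0.30), O4-C1 at 2.38 Å (0.18). That settles the location asked for above. For the judgement that goes with it, judged by how far the bond changes have come, the transition state is early.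

The height comes next. The optimised path has a 17.8 kcal/mol barrier in electronic energy above the complex of the two partners at B3LYP-D3(BJ)/def2-SVP in the gas phase. A single-point energy on the same geometries yields a 19.9 kcal/mol barrier in electronic energy above the complex of the two partners at ωB97M-V/def2-TZVP//B3LYP-D3(BJ)/def2-SVP in the gas phase.

Beyond the saddle point the thing to watch is again the same pair of contacts, now near the product end of the path, where the heterocycle is being completed. The reader can set the lengths and bond orders there against those at the top. Computed for that region, at 98% of the stretch of the path in which the bonds change the electronic energy at B3LYP-D3(BJ)/def2-SVP in the gas phase is 32.6 kcal/mol below the complex of the two partners, with C9-C3 at 1.55 Å (bond order 0.98), O4-C1 at 1.56 Å (0.85).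

What remains is the question of pace. A useful marker for each bond is the place on the path where its own change has reached its midpoint. For the carbon-carbon contact, C9-C3 reaches half of its change at 40% of the stretch of the path in which the bonds change. For the oxygen-carbon contact, O4-C1 reaches half of its change at 59% of that stretch. Is there any resting place between the two closures? As for the profile as a whole, the path runs in one stage. On the sequence of the two closures, along the path O4-C1 lags behind C9-C3.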